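`CN1[CH2:3][C:1](c2ccc([N+](=O)[O-])cc2)=[C:8](C)[CH2:7]1>>Cn1[cH:3][c:1](-c2ccc([N+](=O)[O-])cc2)[c:8](C)[cH:7]1.[H][H]`

`CN1[CH2:3][C:1](F)=[C:8](C)[CH2:7]1>>Cn1[cH:3][c:1](F)[c:8](C)[cH:7]1.[H][H]`

Each of the two reactions drawn here, read from left to right, is a loss of dihydrogen from a five-membered ring (a 1,4-elimination across the ring).

One group is swapped between the two drawings: the 4-nitrophenyl member has a 4-nitrophenyl ring on C1, and the fluoro member has a fluorine atom there. The rest of the reactant is common to both. Each reactant is built on a five-membered ring of one nitrogen and four carbons, a dihydropyrrole. Going round it: the nitrogen, C3, C1, C8, C7, back to the nitrogen. The nitrogen carries a methyl group, and C8 carries another. The ring's double bond lies between C1 and C8. C3 and C7 are the two methylene carbons, each bonded to the nitrogen.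

Now the bonds, same for both members. H3-C3 breaks, C7-H7 breaks, and H3-H7 forms, with the two hydrogens leaving from opposite sides of the nitrogen. Inside the ring, C1-C8 drops to a single bond, while C3-C1 and C8-C7 each rise to a double bond.

Where the swapped group sits: C1 keeps its group and has no hydrogen to give up. It is directly bonded to C3, one of the two carbons that each give up a hydrogen, and it is an end of the drawn double bond.

Products: dihydrogen, made of H3 and H7, plus a pyrrole with its methyl groups still on the nitrogen and C8, the swapped group on C1, and one hydrogen each on C3 and C7.

The zero of both barriers is the reactant at its lowest located minimum; each structure is the one optimised in the gas phase, with the solvent model added by a single-point calculation; two barriers that lie 1.0 kcal/mol or less apart count as too close to call; electronic energy and the level B3LYP-D3(BJ)/def2-SVP apply to every barrier here.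

The 4-nitrophenyl member's barrier stands at 45.3 kcal/mol and the fluoro member's at 48.4 kcal/mol in the gas phase, a gap of 3.1 kcal/mol with the 4-nitrophenyl member as the lower.

For the 4-nitrophenyl member the barrier in a conductor-like polarizable continuum model of acetonitrile is 44.3 kcal/mol, for the fluoro member it is 47.3 kcal/mol; the 4-nitrophenyl member's is the lower by 3.0 kcal/mol.

Going from the gas phase to the conductor-like model of acetonitrile, the barrier of the 4-nitrophenyl member moves by -1.0 kcal/mol, that of the fluoro member by -1.1 kcal/mol; taken as the fluoro member's barrier less the 4-nitrophenyl member's, the gap is +3.1 kcal/mol in the gas phase and +3.0 kcal/mol in the conductor-like model of acetonitrile, a move of 0.1 kcal/mol.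

Among 213 counted pairs that 178 reactions of the class form, a barrier's move has a median size of 0.6 kcal/mol, a gap's move one of 0.1 kcal/mol, and eight of ten gaps move by no more than 0.2 kcal/mol; counted over the 60 pairs whose gap is called in the gas phase: the same order in the conductor-like model of acetonitrile in 53, the other order in none, too close to call in 7; this pair is among those counted.

With a further pair of the class in view, the gap in the gas phase carries over to the conductor-like model of acetonitrile as it is, within 0.2 kcal/mol in eight cases of ten; against a gap's 0.1 kcal/mol, a barrier's own median move is 0.6 kcal/mol: twice as much or more; these numbers leave aside how near the continuum model comes to the truth.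

This pair's gap moves by 0.1 kcal/mol, within the allowance of 0.2 kcal/mol; the 4-nitrophenyl member has the lower barrier in the gas phase and in the conductor-like model of acetonitrile alike: the order holds.

How often such an estimate holds was counted on some computed cases of the class; for further cases it may hold less often.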